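`C[N:8]=[N+:5]=[N-:4].COC(=O)[C:1](NC(C)=O)=[CH2:9]`

Bonds to make and break, by label: N8-C9 forms and N4-C1 forms, so there are two new bonds. N8-N5 drops to a single bond, and C9-C1 drops to a single bond. N5-N4 is drawn as a double bond on both sides of the arrow. No bond breaks as drawn. The whole thing, labelled: `C[N:8]=[N+:5]=[N-:4].COC(=O)[C:1](NC(C)=O)=[CH2:9]>>COC(=O)[C@@:1]1(NC(C)=O)[N:4]=[N:5][N:8](C)[CH2:9]1`.

The azide is methyl azide, `CN=[N+]=[N-]`, labelled `C[N:8]=[N+:5]=[N-:4]`. It is a chain of three nitrogens. N8 carries the methyl group and is bonded to N5, the central nitrogen, which has the formal positive charge. N4 is the terminal nitrogen, bonded only to N5, and it has the formal negative charge.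

The alkene is `C=C(NC(C)=O)C(=O)OC`, labelled `COC(=O)[C:1](NC(C)=O)=[CH2:9]`. C9 is its bare methylene end, with two hydrogens and no substituent. C1 carries both substituents: a methyl ester group, attached through its carbonyl carbon, and an acetamido group, attached through its nitrogen, which still has its hydrogen.

The product is `COC(=O)[C@]1(NC(C)=O)CN(C)N=N1`, labelled `COC(=O)[C@@:1]1(NC(C)=O)[N:4]=[N:5][N:8](C)[CH2:9]1`. It contains a five-membered ring. Going round it: N4, N5, N8, C9, C1, and back to N4. The methyl group stays on N8, now a neutral ring nitrogen bonded to N5 and C9. C9 is a ring methylene between N8 and C1. C1 keeps the ester and acetamido groups and has ring bonds to N4 and C9, so it is a quaternary carbon, drawn with one defined configuration. N4 and N5 are the double-bonded pair of the ring, and the formal charges of the azide are gone. Nothing inside the ester or acetamido groups changes.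

As drawn, this reaction is a 1,3-dipolar cycloaddition of an azide to an alkene; a card of that class is counted over 46 such reactions that we have computed ourselves, each with a path that joins its two ends; all of them are computed here along the path that bonds the substituted carbon of the alkene to the terminal nitrogen of the azide, and pair an azide with a 1,1-disubstituted alkene; this reaction, of which the same holds, is not among them. The level is ωB97M-V/def2-TZVP//B3LYP-D3(BJ)/def2-SVP in the gas phase, the energies are electronic, and a barrier counts from the separated molecules. The card's median barrier, 19.2 kcal/mol, serves as the estimate for this reaction; eight of ten of the card's barriers lie between 15.7 kcal/mol and 22.0 kcal/mol. The card's test on itself: each member is left out in turn and given the median of the others; the mean absolute error is 2.5 kcal/mol, and 33% of the estimates lie within two kcal/mol. Calculated, this reaction's barrier is 15.0 kcal/mol. Against the card's middle eight tenths this barrier lies under the span's lower end. The estimate is 4.2 kcal/mol too high; this miss is larger than the card's mean error, 2.5 kcal/mol. At the saddle point, N8-C9 measures 2.02 Å to 2.18 Å in eight of ten of the card's reactions; the estimate, their median, is 2.13 Å, the calculated length 1.98 Å, 0.15 Å apart; N4-C1 measures 2.14 Å to 2.28 Å in eight of ten of the card's reactions; the estimate, their median, is 2.19 Å, the calculated length 2.34 Å, 0.15 Å apart. Which of the two forming bonds is the longer, the estimate has right: N4-C1. As judged by how far its bonds have changed, the saddle point is early.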